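A: Start with the reactant as drawn, `O=[CH:6][CH2:3][CH2:9]/[CH:2]=N\O`. C6 is an aldehyde carbon and carries the carbonyl oxygen. C2 is the oxime carbon, doubly bonded to a nitrogen that bears a hydroxyl group. Between them lie two methylene groups, C3 next to C6 and C9 next to C2.

B: And the products?

A: `[CH2:3]=[CH2:9]` and `O=[CH:6]/[CH:2]=N\O`. The two methylene carbons depart as ethene, and the aldehyde carbon ends up bonded directly to the oxime carbon.

B: Then name the bonds.

A: C3-C6 breaks and C9-C2 breaks. C6-C2 forms. C3-C9 rises to a double bond. At the saddle point the reacting atoms C6, C3, C9 and C2 form a ring of four atoms.

B: The two end groups keep their heteroatoms throughout?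

A: Yes, the carbonyl oxygen, the nitrogen and the hydroxyl group stand in the product exactly as in the reactant. Only the carbon chain is recut.

B: Where were the geometries found?

A: The saddle point and the minima on both sides were optimised at B3LYP-D3(BJ)/def2-SVP. The other levels are single points on those structures.

B: Then my questions are these. How high is the barrier at each of the levels? What reaction energy goes with each? And by how much does each of the other levels shift the barrier against the geometry's own?

A: The convention comes ahead of any value: energies are given in electronic energy at B3LYP-D3(BJ)/def2-SVP in the gas phase, unless something else is named, and a barrier is counted from the minimum at the reactant end of the path.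

B: Go on, barriers.

A: For this extrusion of ethene, on the geometries optimised at B3LYP-D3(BJ)/def2-SVP, the saddle point's and those of the minima on both sides, the barrier in electronic energy above the minimum at the reactant end of the path in the gas phase comes to 80.5 kcal/mol at B3LYP-D3(BJ)/def2-SVP, 81.0 kcal/mol at B3LYP/def2-SVP, 83.6 kcal/mol at M06-2X/def2-TZVP and 84.5 kcal/mol at ωB97M-V/def2-TZVP.

B: Now the reaction energies, in the same order of levels.

A: The geometry's own level yields a 26.3 kcal/mol reaction energy in electronic energy between the minima at the two ends of the path at B3LYP-D3(BJ)/def2-SVP in the gas phase. Leaving the dispersion term out, one obtains a 25.2 kcal/mol reaction energy in electronic energy between the minima at the two ends of the path at B3LYP/def2-SVP//B3LYP-D3(BJ)/def2-SVP in the gas phase. Next comes a 27.7 kcal/mol reaction energy in electronic energy between the minima at the two ends of the path at M06-2X/def2-TZVP//B3LYP-D3(BJ)/def2-SVP in the gas phase. The fourth entry is a 27.7 kcal/mol reaction energy in electronic energy between the minima at the two ends of the path at ωB97M-V/def2-TZVP//B3LYP-D3(BJ)/def2-SVP in the gas phase.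

B: What does the dispersion term do to the barrier?

A: At B3LYP-D3(BJ)/def2-SVP, in electronic energy, the D3(BJ) dispersion term moves the barrier, counted from the minimum at the reactant end of the path, by 0.6 kcal/mol, which counts as about the same.

B: And the two remaining levels, against the level of the geometries?

A: Set against B3LYP-D3(BJ)/def2-SVP, M06-2X/def2-TZVP//B3LYP-D3(BJ)/def2-SVP raises the barrier, counted from the minimum at the reactant end of the path, by 3.1 kcal/mol, both in electronic energy in the gas phase.

B: The other?

A: Set against B3LYP-D3(BJ)/def2-SVP, ωB97M-V/def2-TZVP//B3LYP-D3(BJ)/def2-SVP raises the barrier, counted from the minimum at the reactant end of the path, by 4.0 kcal/mol, both in electronic energy in the gas phase.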